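The bonds to make in `C/[N:8]=[N+:5](\C)[N-:2]C(=O)C(F)(F)F.CCOC(=O)[C:3]#[CH:9]>>CCOC(=O)[C:3]1=[CH:9][N:8](C)[N:5](C)[N:2]1C(=O)C(F)(F)F` are N8-C9 and N2-C3, and these two tie both molecules into one product. The step drawn here, read from left to right, is a 1,3-dipolar cycloaddition of an azimine to an alkyne. The azimine is a chain of three nitrogens, N8, N5 and N2. N8 carries a methyl group and is joined by a double bond to N5, which carries a second methyl group and the formal positive charge. N5 is tied by a single bond to N2, which holds the formal negative charge and the trifluoroacetyl group, attached through its carbonyl carbon. The alkyne is ethyl propiolate, with a carbon-carbon triple bond between C3 and C9. C9 is the end of the alkyne and carries one hydrogen; C3 carries the ethyl ester group, attached through the ester's carbonyl carbon. No bond is broken outright. N8-C9 joins the nitrogen end with the methyl group to the alkyne carbon with the hydrogen, and N2-C3 joins the nitrogen end with the trifluoroacetyl group to the carbon with the ester group. In the same step the double bond N8-N5 drops to a single bond and the triple bond C9-C3 drops to a double bond. The product is a neutral ring of five atoms: three nitrogens in a row and the two former alkyne carbons. Each barrier stands above the separated molecules; the geometries are those optimised in the gas phase, and a solvent model enters by single-point energies on them; barriers are told in electronic energy, at B3LYP-D3(BJ)/def2-SVP. For this step a barrier of 2.8 kcal/mol in the gas phase stands beside one of 5.3 kcal/mol in a conductor-like polarizable continuum model of toluene: the change of medium shifts the barrier by +2.5 kcal/mol. Among the steps counted for the class, 406 in all, the median shift of the barrier is +2.0 kcal/mol; eight of ten lie between +0.8 kcal/mol and +3.3 kcal/mol; this step is one of the counted; it lies within that span. For a further step that belongs to this class, its barrier in the gas phase plus 2.0 kcal/mol stands for the one in the conductor-like model of toluene, the margin being 1.3 kcal/mol (so far does the span reach from its median); no error of a continuum model is in that margin, only the spread of the shift; with 1.3 kcal/mol of margin on 2.0 kcal/mol, eight cases of ten share the sign of the shift, while its size runs from +0.8 kcal/mol to +3.3 kcal/mol. Carried out on this step, the rule gives 2.8 kcal/mol plus 2.0 kcal/mol, that is 4.8 kcal/mol, and the calculation in the conductor-like model of toluene has 5.3 kcal/mol, a distance of 0.5 kcal/mol, inside the margin; without the 2.0 kcal/mol of the rule the gap is 2.5 kcal/mol.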